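The bonds to be made and broken can all be read from the reaction as drawn: `[CH2:4]=[S+:9][O-:8].C/[CH:5]=[CH:2]\C=O>>C[C@H:5]1[O:8][S:9][CH2:4][C@H:2]1C=O`. As drawn, from left to right, this step is a 1,3-dipolar cycloaddition of a sulfine (a thiocarbonyl oxide) to an alkene. Two bonds have to be made, C4-C2 and O8-C5, and each joins an atom of one molecule to an atom of the other. No bond comes apart completely in the drawing. C4-S9 drops to a single bond, and C2-C5 drops to a single bond. S9-O8 is drawn as a single line on both sides of the arrow.

The sulfine is a chain of three atoms. C4 is a methylene end, bearing two hydrogens and double-bonded to S9. S9 carries the formal positive charge and O8 the formal negative charge. The partner is an unsaturated aldehyde of four carbons, with its double bond between C5 and C2. C5 bears a methyl group and one hydrogen, and C2 bears the aldehyde group and one hydrogen. The methyl group and the aldehyde group are drawn cis across that double bond. The aldehyde group itself is drawn the same on both sides of the arrow.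

The two ends of the chain, C4 and O8, take up the new bonds, and S9 in the middle takes none. The methylene carbon C4 joins the carbon bearing the aldehyde group, and O8 joins the carbon bearing the methyl group. The product is a saturated five-membered ring of three carbons, one sulfur and one oxygen, and it carries no formal charges. C2 and C5 are both stereocentres as drawn.

Geometries from B3LYP-D3(BJ)/def2-SVP; on them electronic energies in the gas phase, barriers from the separated molecules. Between M06-2X/def2-TZVP and ωB97M-V/def2-TZVP this step's barrier moves by +0.9 kcal/mol: from 15.3 kcal/mol to 16.2 kcal/mol. That move has a median of +0.3 kcal/mol in its class (423 steps computed alike) and runs from -0.3 kcal/mol to +0.8 kcal/mol in eight of ten: this step lies over the upper end of that span. Between M06-2X/def2-TZVP and ωB97M-V/def2-TZVP the class's median move is small, +0.3 kcal/mol: on a next step of this class computed alike it is the allowance that counts: 0.6 kcal/mol around the barrier at M06-2X/def2-TZVP with the median added, as in eight of ten or more of these steps. On this step itself 15.3 kcal/mol with the median added gives 15.6 kcal/mol, 0.6 kcal/mol from the 16.2 kcal/mol at ωB97M-V/def2-TZVP: within that allowance.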